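The case under discussion is the step `[CH:2]#[N+:1][CH2-:9].COC(OC)[C:5](C)=[CH2:7]>>COC(OC)[C@@:5]1(C)[CH:2]=[N:1][CH2:9][CH2:7]1`. In the first partner three atoms stand in a row: C2, which carries one hydrogen, is triply bonded to N1, which bears the formal positive charge, and N1 is joined to C9, a methylene end with the formal negative charge. In the second partner the double bond runs between C5 and C7. C7 is a methylene end with two hydrogens, while C5 carries a methyl group and a dimethoxymethyl group, whose central carbon holds two methoxy groups. The substituents of this partner thus all sit on one carbon.

As drawn, two bonds form: C2-C5 and C9-C7. C5-C7 drops to a single bond, and in the product C2 stands doubly bonded to N1. C5 ends up bonded to four carbon atoms: the methyl carbon, the central carbon of the dimethoxymethyl group, C2 and C7. The product holds a five-membered ring, and that ring contains one nitrogen atom.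

The step drawn here, read from left to right, is a 1,3-dipolar cycloaddition of a nitrile ylide to an alkene.

What the structures leave open is how high the path climbs, where along it the saddle point lies, and how the two new bonds share the work. For the numbers that bear on these matters, unless the sentence names something else, read every energy as electronic energy at B3LYP-D3(BJ)/def2-SVP in the gas phase and every barrier as measured from the complex of the two partners. Throughout, the charges are IAO charges and the bond orders are of Wiberg's kind, in the IAO basis.

The atoms to watch are the pairs C2, C5 and C9, C7. Once 3% of the stretch of the path in which the bonds change lies behind, the electronic energy at B3LYP-D3(BJ)/def2-SVP in the gas phase has come to 6.9 kcal/mol above the complex of the two partners; C2-C5 measures 2.74 Å (bond order 0.06), C9-C7 measures 2.82 Å (0.06).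

Where does the transition state lie? The transition state is reached at 34% of the stretch of the path in which the bonds change. The calculation assigns that saddle point a 10.8 kcal/mol barrier above the complex of the two partners, in electronic energy at B3LYP-D3(BJ)/def2-SVP in the gas phase. Beside it stands a 12.0 kcal/mol barrier above the complex of the two partners, in electronic energy at ωB97M-V/def2-TZVP//B3LYP-D3(BJ)/def2-SVP in the gas phase.

How far have the forming bonds changed at that saddle point? The two forming bonds have made 24% of their change in bond order at the transition state, on average: by that measure (under 40% early, over 60% late) it is early; where it lies on the way, in per cent of the stretch, is another measure. Which of the two, C2-C5 or C9-C7, has come further there? C9-C7 and C2-C5 are about equally far along at the transition state.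

Do the two bonds change together along the path, or one after the other? Along the path C9-C7 and C2-C5 change together, and the path runs in one stage. In detail, C2-C5 has made half of its change by 54% of the stretch of the path in which the bonds change, and C9-C7 has made half of its change by 51% of that stretch.

Now the same atoms again, C2 with C5 and C9 with C7: once 74% of the stretch of the path in which the bonds change lies behind, the electronic energy at B3LYP-D3(BJ)/def2-SVP in the gas phase has come to 17.0 kcal/mol below the complex of the two partners; C2-C5 measures 1.96 Å (bond order 0.73), C9-C7 measures 2.00 Å (0.81). At 74% of that stretch the path is not yet at its end: the energy there lies 46.1 kcal/mol above the minimum at the product end of the path. The calculation gives a reaction energy that comes to -63.1 kcal/mol between the minima at the two ends of the path, in electronic energy at B3LYP-D3(BJ)/def2-SVP in the gas phase. B3LYP-D3(BJ)/def2-SVP puts this step's reaction energy too high: on the same geometries ωB97M-V/def2-TZVP gives -70.5 kcal/mol.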